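The path opens at its reactant end, before any bond has started to change. The reaction as drawn is `O=[N+]([O-])c1ccc(-c2cc[c:6]([N+:3]#[C-:9])cc2)cc1>>O=[N+]([O-])c1ccc(-c2cc[c:6]([C:9]#[N:3])cc2)cc1`. As drawn, from left to right, this step is a rearrangement of an isocyanide to a nitrile.

At this end the molecule is `[C-:9]#[N+:3][c:6]1ccc(-c2ccc([N+](=O)[O-])cc2)cc1`. Its skeleton is two benzene rings joined by a single bond between one carbon of each. One ring carries a nitro group, para to that link. The other ring carries the isocyano group, also para to the link, and the carbon that bears it is C6. N3 is bonded to C6 and, by a triple bond as drawn, to C9. N3 carries a formal positive charge and C9 a formal negative charge. C9 is terminal: it bears no hydrogen and no further group. C6 has two ring neighbours, and each of these carries a hydrogen and no substituent. The nitro group stands on the other ring, joined to none of the three labelled atoms.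

The product end is `[N:3]#[C:9][c:6]1ccc(-c2ccc([N+](=O)[O-])cc2)cc1`. It holds the same atoms in a new order. C9 now stands between C6 and N3: it is bonded to C6 and, by a triple bond as drawn, to N3, and N3 is terminal. Neither of these two atoms carries a formal charge here.

Between the two ends, one bond forms and one breaks. C6-C9 forms. C6-N3 breaks. Both of these bonds end at C6, so the ring carbon exchanges one partner for the other, and the two partners are the atoms of one triple-bonded unit. That unit is drawn with its triple bond at both ends. The rest of the molecule, meaning both rings, the link between them and the nitro group, is drawn alike in reactant and product.

The drawn ends name the bonds that change. How far each has changed at the saddle point is a question for the path between them, which was followed from the saddle point down to both ends.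

At B3LYP-D3(BJ)/def2-SVP in the gas phase: electronic energies, counted from the minimum at the reactant end of the path; a bond's progress is the share made of its change in Wiberg bond order between the path's two ends. This step's barrier is 42.1 kcal/mol and its reaction energy -19.1 kcal/mol. The saddle point in numbers: C6-C9 1.64 Å (bond order 0.69) and C6-N3 1.78 Å (bond order 0.45). 60%: so far, on the mean, the two forming and breaking bonds have come at the saddle point; over 195 steps of the class, computed alike, the median is 61%, and the middle eight tenths run from 53% to 62%: this step lies inside that span. Three classes computed alike, in the order of their median reaction energies, each with that median and with the median of how far the bonds have come at its saddle points: a retro-Diels-Alder loss of dinitrogen from a 3,6-dihydropyridazine to a diene, 274 steps: -31.5 kcal/mol, 38%; this step's class, 195 steps: -19.3 kcal/mol, 61%; a 1,5-shift of an acyl group between the two oxygens of an enol ester of a 1,3-dicarbonyl compound, 73 steps: +0.3 kcal/mol, 50%. In this step's class the bonds have come within 8 points of the class's median in eight of ten or more of the steps: so much to allow for on a next step of the class.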